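Consider first what the two structures carry at their reacting atoms. In `O=C[C:3]#[N+:8][S-:5]` a formyl group sits on C3, and C3 is joined by a triple bond to N8, which bears a formal positive charge. N8 in turn carries S5, which bears a formal negative charge and no further substituent. The atoms C3, N8 and S5 thus make an open chain of three, with the formyl group at the carbon end and bare sulfur at the other end. In `CC/[CH:6]=[CH:1]/C=O` the double bond joins C6 and C1. C6 bears an ethyl group and one hydrogen, C1 bears a formyl group and one hydrogen, and the ethyl and formyl groups are drawn trans across the double bond. Each molecule therefore has a formyl group directly on a reacting carbon, C3 in one and C1 in the other.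

The reaction as drawn is `O=C[C:3]#[N+:8][S-:5].CC/[CH:6]=[CH:1]/C=O>>CC[C@@H:6]1[C:3](C=O)=[N:8][S:5][C@H:1]1C=O`. Reading the product atom by atom, C3 is now bonded to C6 and S5 is bonded to C1, so the chain and the two alkene carbons close into a ring of five atoms: C3, N8, S5, C1 and C6. The carbon end of the chain has joined the carbon with the ethyl group, and the sulfur end has joined the carbon with the formyl group. The ring therefore carries its two formyl groups on C3 and C1, both of them neighbours of C6, and the ethyl group stays on C6. C3-N8 drops to a double bond, and C6-C1 drops to a single bond. The product is drawn with no formal charges, and C6 and C1 are both drawn as stereocentres. Both new bonds, C3-C6 and S5-C1, form in the same step.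

Energies are electronic, at B3LYP-D3(BJ)/def2-SVP; the barrier is counted from the complex of the two partners; each number in a solvent rests on single points at the gas-phase geometries and is set against the gas phase; 0.5 kcal/mol or less counts as about the same. For this step, the calculation gives a barrier of 7.0 kcal/mol in the gas phase. For acetonitrile, the conductor-like model lowers the barrier by 1.1 kcal/mol; SMD lowers it by 0.4 kcal/mol: the second counts as about the same as in the gas phase. For toluene, the conductor-like model lowers the barrier by 0.5 kcal/mol; SMD raises it by 0.3 kcal/mol: both count as about the same as in the gas phase. In the conductor-like model the barrier comes out 0.6 kcal/mol lower in acetonitrile than in toluene. By charge is meant the IAO charge. The labelled atoms are C3, N8 and S5 of the chain and C6 and C1 of the alkene, and at them C3-C6 and S5-C1 form, C3-N8 drops to a double bond and C6-C1 drops to a single bond. Signs aside, the labelled atoms bear 0.16 e more charge at the transition state than at the reactant end of the path. Of every 100 steps computed alike whose labelled atoms bear over 0.10 e more charge, signs aside, at the transition state, acetonitrile in the conductor-like model lowers the barrier in 62, leaves it about the same in 21 and raises it in 17: this step is one of the 62 with the lower barrier; in SMD acetonitrile leaves this step's barrier about the same.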